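How far can the median of a class stand in for one of its members? Let us try it on a case that you can draw yourself.

Start with the reactant, `C[C@H](CN(C)C)OO`, and with labels, `C[N:4](C)[CH2:5][C@@H:1](C)[O:8]O`. The stereocentre C1 carries a methyl group and the hydroperoxy oxygen O8. Next to it sits the methylene carbon C5, and C5 holds the dimethylamino nitrogen N4. Now look at the product, `C[N:4](C)[C@@H:1](C)[CH2:5][O:8]O`. What has happened? The two substituents have traded places. N4 now stands on C1, and O8 now stands on C5. Read the bonds off the two drawings: C1-N4 forms and C5-O8 forms, while C1-O8 breaks and C5-N4 breaks. At the transition state the reacting atoms C1, N4, C5 and O8 form a ring of four atoms.

Before you compute anything for this molecule, what do you have to go on? You have a class.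

The class is defined by the bonds that form and break (C1-N4 and C5-O8 form, and C1-O8 and C5-N4 break), by one reactant molecule and by the RGD1 data set, computed anew at B3LYP-D3(BJ)/def2-SVP; nothing else is shared by rule. The numbers of the class are counted over the 52 reactions of this class from the RGD1 data set that we have computed anew, each with a path of our own that joins its two ends.

One convention before the energies: unless something else is named, an energy here is an electronic energy at ωB97M-V/def2-TZVP on geometries from B3LYP-D3(BJ)/def2-SVP in the gas phase, and a barrier is counted from the minimum at the reactant end of the path. Where does the class lie? Its middle is a median barrier of the class of 80.5 kcal/mol in electronic energy above the minimum at the reactant end of the path. How broad is the spread around that? The two ends of the bulk are marked by a 10th-percentile barrier of the class of 74.3 kcal/mol and a 90th-percentile barrier of the class of 88.6 kcal/mol.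

Now the estimate for our molecule, which is a forecast and which stays apart from the calculation of the case. As it turned out, the class card's estimate of 80.6 kcal/mol for the barrier in electronic energy above the minimum at the reactant end of the path at ωB97M-V/def2-TZVP//B3LYP-D3(BJ)/def2-SVP in the gas phase, made without this reaction, came out 5.5 kcal/mol too high. How good is this kind of estimate across the set? The test of the card on itself yields a mean absolute error of 4.8 kcal/mol for the card's own estimate of the barrier in electronic energy (the median of the other members), each member left out in turn. And for 31% of the members the left-out estimate lies within two kcal/mol of the calculated barrier.

What does the molecule itself show? For this exchange the calculation finds a 75.1 kcal/mol barrier in electronic energy above the minimum at the reactant end of the path at ωB97M-V/def2-TZVP//B3LYP-D3(BJ)/def2-SVP in the gas phase. Between the two isomers there is a reaction energy of 3.4 kcal/mol in electronic energy between the minima at the two ends of the path at ωB97M-V/def2-TZVP//B3LYP-D3(BJ)/def2-SVP in the gas phase.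

You can ask the same of the geometry of the saddle point. Take the two bonds to nitrogen. For the forming one, the class card's estimate of 1.69 Å for C1-N4 at the transition state, made without this reaction, came out 0.01 Å too long, and the optimised structure has C1-N4 measuring 1.68 Å at the transition state. For the breaking one, the class card's estimate of 1.68 Å for C5-N4 at the transition state, made without this reaction, came out 0.12 Å too long, against C5-N4 measuring 1.56 Å at the transition state. Then the two bonds to oxygen. For the breaking bond the set has a median C1-O8 length of 2.32 Å at the transition states of the class. Here the class card's estimate of 2.32 Å for C1-O8 at the transition state, made without this reaction, came out 0.10 Å too short, and the saddle point shows C1-O8 measuring 2.42 Å at the transition state. For the forming bond, the class card's estimate of 2.27 Å for C5-O8 at the transition state, made without this reaction, came out 0.07 Å too short. Which of the two oxygen distances is the greater in our case? In the optimised saddle point, C5-O8 at the transition state, 2.34 Å, is shorter than C1-O8, 2.42 Å.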